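Take `C1CC(CCN1C[C:2]#[CH:7])COC(Nc1ccc(C(C)C)cc1)=O.c1(ccc(C[N:4]=[N+:5]=[N-:8])cc1)F>>[n:8]1[c:2]([cH:7][n:4](Cc2ccc(cc2)F)[n:5]1)CN1CCC(CC1)COC(Nc1ccc(cc1)C(C)C)=O` and name the bonds you have to make: C7-N4 and C2-N8. What gives way for them? Nothing is cut outright in the drawing, but your eye goes to C7-C2, the carbon-carbon triple bond of the substrate, and to N4-N5 and N5-N8, in the nitrogen chain of the fluorobenzyl azide. What sits on the reacting atoms? C7 carries only its hydrogen, C2 carries the methylene group that links it to the nitrogen of the saturated ring, N4 carries the methylene group of the fluorobenzyl unit, and N8 is the bare terminal nitrogen.

In kind, the step is a cycloaddition of an azide to a terminal alkyne that gives the 1,4-triazole.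

Now your questions. How do the two new contacts compare in the transition state? What remains of the triple bond and of the nitrogen chain there? Which partner gives up charge? How high does the barrier lie? The source of coordinates and energies is OrbMol v2, which is a neural network potential. The potential approximates ωB97M-V with def2-TZVPD. A small network taught on related steps at the potential's target DFT level corrected both geometries and energies.

Before you read any bond: GFN2-xTB provided charges and Wiberg bond orders. Begin with the distances. C7-N4 in the transition structure, 2.14 Å, and C2-N8, 2.13 Å, are about the same. The product picture has a C7-N4 length of 1.35 Å at the path's end and C2-N8 measuring 1.36 Å at the path's end. Back at the transition state, you read a C7-N4 bond order of 0.25 in the transition state and a C2-N8 bond order of 0.28. What about the bonds that have to give? The carbon side shows a C7-C2 bond order of 2.56. The nitrogen chain shows an N4-N5 bond order of 1.46 and an N5-N8 bond order of 2.07. And the charge? The substrate has given up electron density at the transition state, and the fluorobenzyl azide has taken up electron density at the transition state.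

Now the energies. Read them this way: the measure is gas-phase electronic energy, from the partners' complex. How high is the step? You get an activation barrier of 22.2 kcal/mol. And the overall energy change? The computation gives a -66.8 kcal/mol reaction energy between the path's two minima. Only one starting conformer and arrangement of the partners was followed.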